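A: The bonds to make and break come from this drawing: `O=S(=O)(c1ccccc1)N1CCC(N2CCC(CCOC[C:8]#[CH:9])CC2)CC1.Fc1ccc(C[N:7]=[N+:1]=[N-:5])cc1>>O=S(=O)(c1ccccc1)N1CCC(N2CCC(CCOC[c:8]3[cH:9][n:5][n:1][n:7]3Cc3ccc(F)cc3)CC2)CC1`. C9-N5 and C8-N7 form, and nothing drawn breaks outright.

B: What are the reacting atoms bonded to on the left?

A: C9 and C8 are the alkyne carbons of the substrate, joined by a triple bond. N7, N1 and N5 are the chain of the fluorobenzyl azide, with N7-N1 and N1-N5 drawn as double bonds; N1 bears the formal positive charge and N5 the formal negative one. In the product these atoms stand in one ring. This is a cycloaddition of an azide to a terminal alkyne that gives the 1,5-triazole.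

B: Which groups stand next to them?

A: C9 carries its hydrogen and nothing else. C8 carries a methylene whose next neighbour is the ether oxygen. N7 carries the benzylic methylene of the fluorobenzyl group, and N5 carries no substituent.

B: So C9, the carbon with the hydrogen, pairs with the bare N5, and the two substituted atoms, C8 and N7, pair with each other. Do the two new bonds look alike at the transition state, or is one of them shorter?

A: C9-N5 at the saddle, 2.09 Å, is shorter than C8-N7, 2.17 Å.

B: How do those lengths compare with the finished ring bonds?

A: Beside them stand C9-N5 measuring 1.35 Å at the path's end and C8-N7 measuring 1.36 Å at the product end.

B: How much bonding stands behind the lengths at the transition state, for the new bonds and for the old ones?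

A: GFN2-xTB gave the Wiberg bond orders and the charges. The new bonds show a bond order of 0.31 for C9-N5 at the transition state and a bond order of 0.25 for C8-N7. The alkyne carbons share a bond order of 2.56 for C9-C8. The azide chain shows a bond order of 1.46 for N7-N1 and a bond order of 2.07 for N1-N5.

B: Which partner gives up charge, and which takes it up?

A: The substrate has given up electron density at the saddle point, and the fluorobenzyl azide has taken up electron density at the transition state.

B: What is the barrier, then?

A: The origin of the energies and coordinates is a neural network potential named OrbMol v2. The potential imitates ωB97M-V with def2-TZVPD. A small network taught on like steps at the potential's target DFT level corrected both geometries and energies. Energies are gas-phase electronic energy, measured from the complex of the two partners. This step carries a barrier of 25.4 kcal/mol. Only one starting arrangement and conformer of the partners was followed.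

B: And where does the step finish in energy?

A: The step closes with a -66.3 kcal/mol reaction energy between the two end minima.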